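Which bonds change in `C[N:4]=[C:8]=Nc1cccc(C(F)(F)F)c1.C[C:3](=[O:6])[OH:5]>>C[NH:4]/[C:8](=N/c1cccc(C(F)(F)F)c1)[O:6][C:3](C)=[O:5]`, and what can I carry over to a further step like it?

Two bonds have to be made, N4-H5 and C8-O6, and one has to be broken, O5-H5. As drawn, from left to right, this step is an addition of a carboxylic acid to a carbodiimide over a ring of six, giving the O-acylisourea.

Take the two molecules on the left one at a time. The carbodiimide `C[N:4]=[C:8]=Nc1cccc(C(F)(F)F)c1` has its central carbon, C8, doubly bonded to two nitrogens. One of these, N4, carries a methyl group; the other carries a phenyl ring with a trifluoromethyl group in the meta position. The acid `C[C:3](=[O:6])[OH:5]` is acetic acid: C3 bears a methyl group, the doubly bonded oxygen O6 and the hydroxyl oxygen O5, and O5 holds the hydrogen H5.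

Now the right side. The O-acylisourea `C[NH:4]/[C:8](=N/c1cccc(C(F)(F)F)c1)[O:6][C:3](C)=[O:5]` is one molecule built from both reactants. H5 passes from O5 to N4, which now carries the former H5, its methyl group and C8. O6 is the link between the two former molecules, bonded to C8 on one side and to C3 on the other. N4-C8 drops to a single bond, O6-C3 drops to a single bond, and C3-O5 rises to a double bond. C8 in the product carries N4, O6 and a double bond to the nitrogen of the aryl ring. C3 carries its methyl group, O6 and the doubly bonded O5, which makes an acetyl group on O6.

The energies are electronic, in the gas phase; reaction energies are differences between the separate, relaxed molecules of the two sides; the two levels differ in how the energy is computed, not in the structures: the geometries are those of B3LYP-D3(BJ)/def2-SVP. From B3LYP-D3(BJ)/def2-SVP to B3LYP-D3(BJ)/def2-TZVP this step's reaction energy goes from -22.8 kcal/mol to -15.8 kcal/mol; that is a shift of +7.0 kcal/mol. For this class (71 counted steps), shifts run from +6.1 kcal/mol to +7.3 kcal/mol in eight cases of ten, with a median of +6.5 kcal/mol; this step is among those counted and lies inside that span. As to a further step of the class, add 6.5 kcal/mol to its reaction energy at B3LYP-D3(BJ)/def2-SVP to estimate the one at B3LYP-D3(BJ)/def2-TZVP, with a margin of 0.8 kcal/mol (how far that span reaches from its median); that margin is on the change of level alone. For this step the rule yields -22.8 kcal/mol plus 6.5 kcal/mol, that is -16.3 kcal/mol; the calculation at B3LYP-D3(BJ)/def2-TZVP has -15.8 kcal/mol; the two values lie 0.5 kcal/mol apart, inside the margin; taken over unchanged, the value at B3LYP-D3(BJ)/def2-SVP would lie 7.0 kcal/mol from the one at B3LYP-D3(BJ)/def2-TZVP.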